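`c1cc([C:4]([CH:2]=[C:1]=[O:9])=[O:7])co1.[CH2:6]=[O:8]>>c1cc([C:4]2=[CH:2][C:1](=[O:9])[O:8][CH2:6][O:7]2)co1` is the 3-furyl member, `FC(F)(F)[C:4]([CH:2]=[C:1]=[O:9])=[O:7].[CH2:6]=[O:8]>>FC(F)(F)[C:4]1=[CH:2][C:1](=[O:9])[O:8][CH2:6][O:7]1` the trifluoromethyl member. One class holds both reactions shown: taken from left to right as drawn, either one is a [4+2] cycloaddition of an alpha-oxoketene with a carbonyl compound to a 1,3-dioxin-4-one.

Both reactions share formaldehyde as the second molecule and the same labelled chain in the alpha-oxoketene: O9 double-bonded to C1, C1 double-bonded to C2, C2 single-bonded to C4, and C4 double-bonded to O7. Formaldehyde brings C6 double-bonded to O8. These two separate molecules stand on the left-hand side of each reaction. On the right-hand side stands one molecule with a six-membered ring. Its ring atoms run C4, C2, C1, O8, C6, O7 and back to C4. The right-hand side has two bonds that the left-hand side has not: O7-C6 and C1-O8, both single bonds. O7-C4 drops to a single bond, as do C2-C1 and C6-O8, and C4-C2 rises to a double bond. The one group changed is the substituent on C4: a 3-furyl group in the 3-furyl member, a trifluoromethyl group in the trifluoromethyl member. C4 is an atom whose bonds change, and the group sits directly on it on both sides, next to O7 and C2; C1, O8 and C6 lie further off.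

Structures are not part of the comparison: reactants and products are the gas-phase ones in both media; two reaction energies within 1.0 kcal/mol of each other are too close to call; otherwise the more negative one is named as the lower; either member's reaction energy is a difference between the separate, relaxed molecules of the two sides: right-hand side less left-hand side; the four reaction energies are electronic energies, computed at B3LYP-D3(BJ)/def2-SVP. In the gas phase, -37.3 kcal/mol is computed as the reaction energy of the 3-furyl member, -35.2 kcal/mol as that of the trifluoromethyl member; the 3-furyl member's reaction energy is the lower of the two, by 2.1 kcal/mol. The reaction energies in a conductor-like polarizable continuum model of toluene are -36.6 kcal/mol (the 3-furyl member) and -34.6 kcal/mol (the trifluoromethyl member); the difference comes to 2.0 kcal/mol, and the lower value belongs to the 3-furyl member. The difference, the trifluoromethyl member's reaction energy less the 3-furyl member's, is itself a reaction energy: that of a formal exchange, the trifluoromethyl member's reaction run forwards and the 3-furyl member's run backwards. As the medium changes, the 3-furyl member's reaction energy shifts by +0.7 kcal/mol, the trifluoromethyl member's by +0.6 kcal/mol; the difference between the two changes by 0.1 kcal/mol, from +2.1 kcal/mol to +2.0 kcal/mol. For 824 pairs from 468 reactions of the class, signs aside, the median is 0.9 kcal/mol for a reaction energy's shift and 0.3 kcal/mol for a difference's change, and 0.6 kcal/mol bounds the change in eight pairs out of ten; ranking is possible in the gas phase for 551 pairs: in the conductor-like model of toluene the ranking comes out the same in 524, opposite in none, too close to call in 27; this pair was itself counted. If a further pair from the class is to be judged, take the difference in the conductor-like model of toluene to be its value in the gas phase: within 0.6 kcal/mol of that value eight times out of ten; the ranking is kept in 524 of 551 ranked pairs; the 0.3 kcal/mol of a difference compares with 0.9 kcal/mol for a reaction energy on its own: at least double; whether the continuum model is right in itself, these counts do not say. Held against that rule, this pair's difference changes by 0.1 kcal/mol, within the rule's 0.6 kcal/mol; the 3-furyl member stays the lower member, in the gas phase and in the conductor-like model of toluene.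

How often such an estimate holds was counted on some computed cases of the class; for further cases it may hold less often.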